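Nothing is taken on trust here, so the start is what the drawing itself shows. The reaction as drawn is `CC(=O)[C:3]#[N+:6][O-:7].CN(C)[C:5]#[C:4]C>>CC(=O)[c:3]1[n:6][o:7][c:4](C)[c:5]1N(C)C`. C3 carries the acetyl group and is joined by a triple bond to N6. N6 bears the positive formal charge and is joined to O7, which bears the negative one. In the other partner, C5 carries the dimethylamino group, C4 carries a methyl group, and a triple bond joins C5 to C4. Two bonds form: C3-C5 joins the carbon with the acetyl group to the carbon with the dimethylamino group, and O7-C4 joins the oxygen to the carbon with the methyl group. The product `CC(=O)[c:3]1[n:6][o:7][c:4](C)[c:5]1N(C)C` holds a ring of five atoms, with the acetyl group on C3, the dimethylamino group on C5 and the methyl group on C4.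

As drawn, from left to right, this step is a 1,3-dipolar cycloaddition of a nitrile oxide to an alkyne.

What the drawing leaves open is how high the path climbs, where its transition state lies, and how the two new bonds share out their change. Any energy needs its terms made plain: the level is B3LYP-D3(BJ)/def2-SVP in the gas phase, the energies are given in electronic energy and a barrier is counted from the complex of the two partners, unless something else is named. For the bonds, bond orders are Wiberg bond orders in the IAO basis and charges are IAO charges.

Where on the path does the transition state lie? The transition state comes at 23% of the stretch of the path in which the bonds change. How far have the bond changes come at that point? Judged by how far the bond changes have come at the transition state, 19% on average (under 40% early, over 60% late), the transition state is early; the per cent of the stretch says where it lies on the way, which is another measure. And does either of C3-C5 and O7-C4 stand ahead of the other there? C3-C5 and O7-C4 are about equally far along at the transition state. How high is that transition state? The climb comes out as a barrier of 20.3 kcal/mol above the complex of the two partners, in electronic energy at B3LYP-D3(BJ)/def2-SVP in the gas phase. Beside it stands a barrier of 23.5 kcal/mol above the complex of the two partners, in electronic energy at ωB97M-V/def2-TZVP//B3LYP-D3(BJ)/def2-SVP in the gas phase.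

What do C3-C5 and O7-C4 look like past the transition state? 49% of the way along the stretch of the path in which the bonds change, the electronic energy at B3LYP-D3(BJ)/def2-SVP in the gas phase lies 9.8 kcal/mol above the complex of the two partners; C3-C5 measures 2.09 Å (bond order 0.56), O7-C4 measures 1.98 Å (0.52). Do these two bonds change in concert, or does one run ahead of the other? Along the path C3-C5 and O7-C4 change together. Can that be tested bond by bond? C3-C5 has made half of its change by 51% of the stretch of the path in which the bonds change, and O7-C4 has made half of its change by 52% of that stretch. Along the path the bonds change in one stage.

How do C3-C5 and O7-C4 stand near the close of the stretch? 98% of the way along the stretch of the path in which the bonds change, the electronic energy at B3LYP-D3(BJ)/def2-SVP in the gas phase lies 57.6 kcal/mol below the complex of the two partners; C3-C5 measures 1.56 Å (bond order 1.10), O7-C4 measures 1.40 Å (1.07). The point at 98% of that stretch is not the path's end: its energy stands 16.9 kcal/mol above the minimum at the product end of the path. The calculation gives a reaction energy that comes to -74.5 kcal/mol between the minima at the two ends of the path, in electronic energy at B3LYP-D3(BJ)/def2-SVP in the gas phase.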